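Question: how high is the barrier of the step below, and how does the quoted number depend on the level of theory and the medium?

The step is `COC(=O)[c:8]1[n:1][n:5][cH:10][n:6][n:3]1.Br[C:11]#[CH:7]>>COC(=O)[C@:8]12[N:1]=[N:5][C@H:10]([N:6]=[N:3]1)[C:11](Br)=[CH:7]2`. The first reactant, `COC(=O)[c:8]1[n:1][n:5][cH:10][n:6][n:3]1`, has a six-membered ring of four nitrogens and two carbons. In that ring C8 bears the ester group and has N1 and N3 as neighbours, while C10 bears hydrogen and has N5 and N6 as neighbours. In the second reactant, `[CH:7]#[C:11]Br`, C11 bears the bromine and C7 bears hydrogen.

The step drawn here, read from left to right, is a Diels-Alder reaction of an azine with an alkyne.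

As drawn, two bonds form: C8-C7 and C10-C11. N1-N5 and N3-N6 rise to double bonds, C8-N1, C8-N3, N5-C10 and N6-C10 drop to single bonds, and C7-C11 drops to a double bond.

The forecaster expected the ester group to speed the addition by lowering the ring's empty orbital. It reasoned that the bromine would activate the alkyne only mildly. The forecaster expected a real cost, since the ring would have to give up its special stabilization and the alkyne would have to bend at both ends. For the overall energy, the forecaster reasoned that two new carbon-carbon bonds would be paid for with one alkyne pi bond and that stabilization. It judged the stabilization to be weak and expected a clearly downhill step.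

Now for the barrier itself. Unless something else is named, an energy here is an electronic energy at ωB97M-V/def2-TZVP on geometries from B3LYP-D3(BJ)/def2-SVP in the gas phase and a barrier is counted from the separated molecules. The calculation gives a 16.1 kcal/mol barrier above the separated molecules, in electronic energy at ωB97M-V/def2-TZVP//B3LYP-D3(BJ)/def2-SVP in the gas phase. The blind forecast of 20.0 kcal/mol for the barrier in electronic energy above the separated molecules at ωB97M-V/def2-TZVP//B3LYP-D3(BJ)/def2-SVP in the gas phase was 3.9 kcal/mol too high.

The same saddle point can be quoted at other levels. Level after level on the same structures (the saddle point and the minima on both sides, from B3LYP-D3(BJ)/def2-SVP), the barrier in electronic energy above the separated molecules in the gas phase reads 11.8 kcal/mol at B3LYP-D3(BJ)/def2-SVP, 14.0 kcal/mol at M06-2X/6-31G(d), 11.3 kcal/mol at PBE0-D3(BJ)/def2-TZVP, 16.6 kcal/mol at ωB97X-D/def2-SVP and 16.1 kcal/mol at ωB97M-V/def2-TZVP. Each comparison now starts from the geometry's own level. First, from B3LYP-D3(BJ)/def2-SVP to M06-2X/6-31G(d)//B3LYP-D3(BJ)/def2-SVP the barrier, counted from the separated molecules, rises by 2.2 kcal/mol; both barriers are in electronic energy in the gas phase. Next, from B3LYP-D3(BJ)/def2-SVP to ωB97X-D/def2-SVP//B3LYP-D3(BJ)/def2-SVP the barrier, counted from the separated molecules, rises by 4.8 kcal/mol; both barriers are in electronic energy in the gas phase. In the third comparison, from B3LYP-D3(BJ)/def2-SVP to PBE0-D3(BJ)/def2-TZVP//B3LYP-D3(BJ)/def2-SVP the barrier, counted from the separated molecules, moves by 0.5 kcal/mol: the two values count as about the same; both barriers are in electronic energy in the gas phase.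

The medium comes last. For toluene, at B3LYP-D3(BJ)/def2-SVP, in electronic energy, a conductor-like polarizable continuum model of toluene in place of the gas phase raises the barrier, counted from the separated molecules, by 2.4 kcal/mol; at B3LYP-D3(BJ)/def2-SVP, in electronic energy, the SMD (solvation model based on density) continuum model of toluene in place of the gas phase raises the barrier, counted from the separated molecules, by 4.7 kcal/mol. For acetonitrile, at B3LYP-D3(BJ)/def2-SVP, in electronic energy, a conductor-like polarizable continuum model of acetonitrile in place of the gas phase raises the barrier, counted from the separated molecules, by 4.3 kcal/mol; at B3LYP-D3(BJ)/def2-SVP, in electronic energy, the SMD (solvation model based on density) continuum model of acetonitrile in place of the gas phase raises the barrier, counted from the separated molecules, by 6.4 kcal/mol.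

What remains is where the step leads. The step ends in a -43.4 kcal/mol reaction energy between the minima at the two ends of the path, in electronic energy at ωB97M-V/def2-TZVP//B3LYP-D3(BJ)/def2-SVP in the gas phase. The same path carries a -41.9 kcal/mol reaction energy between the minima at the two ends of the path, in electronic energy at B3LYP-D3(BJ)/def2-SVP in the gas phase. The step also has a -48.7 kcal/mol reaction energy between the separate, relaxed molecules of the two sides, in electronic energy at ωB97M-V/def2-TZVP//B3LYP-D3(BJ)/def2-SVP in the gas phase. The blind forecast of -23.0 kcal/mol for the reaction energy in electronic energy between the separate, relaxed molecules of the two sides at ωB97M-V/def2-TZVP//B3LYP-D3(BJ)/def2-SVP in the gas phase was 25.7 kcal/mol too high.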